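`Fc1ccc([C:3]#[N+:2][O-:9])cc1.CCO[C:7]#[CH:6]`

Bonds to make, C3-C6 and O9-C7, and the drawing they come from: `Fc1ccc([C:3]#[N+:2][O-:9])cc1.CCO[C:7]#[CH:6]>>CCO[c:7]1[o:9][n:2][c:3](-c2ccc(F)cc2)[cH:6]1`. As drawn, from left to right, this step is a 1,3-dipolar cycloaddition of a nitrile oxide to an alkyne.

Left-hand molecule: para-fluorobenzonitrile oxide. C3 is triple-bonded to N2, and N2 is singly bonded to the terminal oxygen O9. N2 carries the formal plus charge and O9 the formal minus charge. C3 is also bonded to a benzene ring, with fluorine para to that attachment point.

Its partner is ethoxyacetylene, with a triple bond between C6 and C7. C6 is the terminal carbon and carries one hydrogen. C7 carries the oxygen of the ethoxy group.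

Right-hand side: one molecule, an isoxazole, holding every atom of both reactants. The new bond C3-C6 joins the carbon of the nitrile oxide to the hydrogen-bearing alkyne carbon. The new bond O9-C7 joins the oxygen end to the ethoxy-bearing alkyne carbon. Read round, the ring is O9, N2, C3, C6, C7: five atoms, with oxygen and nitrogen adjacent.

In the Kekulé form of that ring, C3-N2 and C6-C7 are double bonds, where each was triple on the left. No bond is gone outright, no atom leaves, and the product has no formal charges. In the product, C3 has N2, C6 and the aryl carbon as neighbours. C6 has C3, C7 and its hydrogen. C7 has C6 and two oxygens, O9 and the ethoxy oxygen.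

The energies are electronic, in the gas phase; one set of geometries, optimised at B3LYP-D3(BJ)/def2-SVP, serves both levels; a reaction energy is the difference between the separate, relaxed molecules of the two sides. At B3LYP/def2-SVP this step's reaction energy is -84.9 kcal/mol; at B3LYP-D3(BJ)/def2-SVP it is -90.4 kcal/mol: a shift of -5.5 kcal/mol. For this class (231 counted steps), the shift has its median at -7.0 kcal/mol; -8.5 kcal/mol to -5.4 kcal/mol holds eight of ten; this step, one of those counted, lies inside that span. Given a further step of the class, the class's rule gives its reaction energy at B3LYP-D3(BJ)/def2-SVP as the one at B3LYP/def2-SVP less 7.0 kcal/mol, give or take 1.6 kcal/mol, that span's farthest reach from its median; it is the shift's spread that the margin measures: how near either level comes to the true value is another matter. This step by the rule: -84.9 kcal/mol less 7.0 kcal/mol comes to -91.9 kcal/mol; the value computed at B3LYP-D3(BJ)/def2-SVP is -90.4 kcal/mol; the difference, 1.5 kcal/mol, is inside the margin.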